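`CS[C:5](=[S:8])[O:6][c:1]1cccc(C(=O)C(F)(F)F)c1`

Notes to self, on what "the barrier" means for one saddle point. Start with the drawing. C5 is the central carbon: it carries a methylthio group, a double bond to S8 and a single bond to O6. O6 links C5 to C1, a ring carbon of the arene. The two ring carbons next to C1 carry only hydrogen, and the trifluoroacetyl group sits meta to C1. The whole change, as drawn:

`CS[C:5](=[S:8])[O:6][c:1]1cccc(C(=O)C(F)(F)F)c1>>CS[C:5]([S:8][c:1]1cccc(C(=O)C(F)(F)F)c1)=[O:6]`

The step drawn here, read from left to right, is a 1,3 shift of an aryl group from oxygen to sulfur in O-aryl thiono compounds.

Reading the two sides against each other, C1-O6 breaks and C1-S8 forms. O6-C5 rises to a double bond, and C5-S8 drops to a single bond. The methylthio group and the trifluoroacetyl group stay as they are. One molecule goes in and one comes out, with a single saddle point between them.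

Now the open points. How high is that saddle point? How far does its number move from one kind of energy to the next? From which minimum is it counted?

Convention for these notes: the level is ωB97M-V/def2-TZVP//B3LYP-D3(BJ)/def2-SVP in the gas phase, the energies are given in electronic energy and a barrier is counted from the reactant at its lowest located minimum, unless something else is named. On that footing, the calculation places the saddle point at a barrier of 40.6 kcal/mol above the reactant at its lowest located minimum, in electronic energy at ωB97M-V/def2-TZVP//B3LYP-D3(BJ)/def2-SVP in the gas phase.

Now up the ladder of energy kinds. The first rung is a barrier of 38.9 kcal/mol above the reactant at its lowest located minimum, in electronic energy with zero-point energy at ωB97M-V/def2-TZVP//B3LYP-D3(BJ)/def2-SVP in the gas phase. Next on the ladder stands a barrier of 38.8 kcal/mol above the reactant at its lowest located minimum, in enthalpy at ωB97M-V/def2-TZVP//B3LYP-D3(BJ)/def2-SVP in the gas phase. The free energy rung brings a barrier of 39.7 kcal/mol above the reactant at its lowest located minimum, in free energy (harmonic, 1 atm) at ωB97M-V/def2-TZVP//B3LYP-D3(BJ)/def2-SVP in the gas phase. Handling the low modes differently brings a barrier of 39.2 kcal/mol above the reactant at its lowest located minimum, in free energy (low modes after Grimme, 1 atm) at ωB97M-V/def2-TZVP//B3LYP-D3(BJ)/def2-SVP in the gas phase.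

One switch remains. A standard state is the reference concentration to which a free energy refers, which for a dissolved species means a fixed amount of solute per unit volume. With that switch made, the calculation has a barrier of 39.7 kcal/mol above the reactant at its lowest located minimum, in free energy (harmonic, 1 M) at ωB97M-V/def2-TZVP//B3LYP-D3(BJ)/def2-SVP in the gas phase and a barrier of 39.2 kcal/mol above the reactant at its lowest located minimum, in free energy (low modes after Grimme, 1 M) at ωB97M-V/def2-TZVP//B3LYP-D3(BJ)/def2-SVP in the gas phase.

Then the zero of the count. The minimum at the end of the path is a starting point of its own, and the saddle point stands at a barrier of 40.6 kcal/mol above the minimum at the reactant end of the path, in electronic energy at ωB97M-V/def2-TZVP//B3LYP-D3(BJ)/def2-SVP in the gas phase.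

Where does the step lead?

The step has a reaction energy that comes to -14.9 kcal/mol between the minima at the two ends of the path, in electronic energy at ωB97M-V/def2-TZVP//B3LYP-D3(BJ)/def2-SVP in the gas phase.

The step also has a reaction energy that comes to -13.2 kcal/mol between the minima at the two ends of the path, in electronic energy at B3LYP-D3(BJ)/def2-SVP in the gas phase.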